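How high is the barrier of this step, and what does that one number stand for?

Start with the drawing: `COC(=O)[N-:1]/[N+:8](C)=[N:4]/C.c1coc([C:6]#[CH:9])c1>>COC(=O)[N:1]1[N:8](C)[N:4](C)[CH:9]=[C:6]1c1ccco1`. N1 bears the formal negative charge and a methoxycarbonyl group. N8, between N1 and N4, bears the formal positive charge and a methyl group, and N4 bears a methyl group of its own. On the alkyne, C6 carries the furan ring and C9 carries a hydrogen. Two bonds form, N4-C9 and N1-C6. The product holds a five-membered ring. As drawn, from left to right, this step is a 1,3-dipolar cycloaddition of an azimine to an alkyne.

From the structures, the forecaster reasoned that the filled orbital of the azimine should meet the empty orbital of the alkyne. It thought the furyl group should make the alkyne a poorer acceptor. It expected the ester to temper the nucleophilicity of N1. An alkyne would also demand extra distortion. For the overall energy, the forecaster argued that two strong new bonds should outweigh the lost alkyne bond and the delocalization of the dipole. It expected the two weak nitrogen-nitrogen bonds of the product to hold that gain back.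

Now a number needs a convention: barriers are counted from the separated molecules; unless something else is named they are given in electronic energy, in the gas phase, at ωB97M-V/def2-TZVP//B3LYP-D3(BJ)/def2-SVP. The calculation gives a 13.0 kcal/mol barrier in electronic energy above the separated molecules at ωB97M-V/def2-TZVP//B3LYP-D3(BJ)/def2-SVP in the gas phase. The blind forecast of 19.0 kcal/mol for the barrier in electronic energy above the separated molecules at ωB97M-V/def2-TZVP//B3LYP-D3(BJ)/def2-SVP in the gas phase came out 6.0 kcal/mol too high.

From where is that climb counted? A second zero is available, the pair in contact. From there the same saddle point carries a 19.2 kcal/mol barrier in electronic energy above the complex of the two partners at ωB97M-V/def2-TZVP//B3LYP-D3(BJ)/def2-SVP in the gas phase. The level of the geometries has its own version of this gap between zeros. Counted from the complex of the two partners the barrier in electronic energy at B3LYP-D3(BJ)/def2-SVP in the gas phase is 9.2 kcal/mol higher than counted from the separated molecules. One caution: in a basis of this size each partner borrows the other's basis functions once the two are close, which lowers the complex and the transition state by a few kcal/mol against the separated molecules (basis-set superposition).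

Next comes the level of theory, with the geometries held fixed. Keeping the structures of the saddle point and of the minima on both sides as B3LYP-D3(BJ)/def2-SVP gave them, the barrier in electronic energy above the separated molecules in the gas phase is 5.1 kcal/mol at B3LYP-D3(BJ)/def2-SVP, 5.0 kcal/mol at B3LYP-D3(BJ)/6-31G(d), 10.8 kcal/mol at B3LYP-D3(BJ)/def2-TZVP, 4.4 kcal/mol at PBE0-D3(BJ)/def2-SVP and 13.0 kcal/mol at ωB97M-V/def2-TZVP. Set against the level of the geometries, in electronic energy in the gas phase, the change from B3LYP-D3(BJ)/def2-SVP to B3LYP-D3(BJ)/def2-TZVP//B3LYP-D3(BJ)/def2-SVP raises the barrier, counted from the separated molecules, by 5.7 kcal/mol. In electronic energy in the gas phase, the change from B3LYP-D3(BJ)/def2-SVP to B3LYP-D3(BJ)/6-31G(d)//B3LYP-D3(BJ)/def2-SVP moves the barrier, counted from the separated molecules, by 0.1 kcal/mol, which counts as about the same. In electronic energy in the gas phase, the change from B3LYP-D3(BJ)/def2-SVP to PBE0-D3(BJ)/def2-SVP//B3LYP-D3(BJ)/def2-SVP moves the barrier, counted from the separated molecules, by 0.7 kcal/mol, which counts as about the same.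

The continuum models come last. Going from the gas phase to a conductor-like polarizable continuum model of acetonitrile at B3LYP-D3(BJ)/def2-SVP, in electronic energy, raises the barrier, counted from the separated molecules, by 4.4 kcal/mol. Going from the gas phase to the SMD (solvation model based on density) continuum model of acetonitrile at B3LYP-D3(BJ)/def2-SVP, in electronic energy, raises the barrier, counted from the separated molecules, by 3.2 kcal/mol. Going from the gas phase to a conductor-like polarizable continuum model of toluene at B3LYP-D3(BJ)/def2-SVP, in electronic energy, raises the barrier, counted from the separated molecules, by 2.5 kcal/mol. Going from the gas phase to the SMD (solvation model based on density) continuum model of toluene at B3LYP-D3(BJ)/def2-SVP, in electronic energy, raises the barrier, counted from the separated molecules, by 1.2 kcal/mol.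

Where does the step lead? The calculation assigns it a -63.9 kcal/mol reaction energy in electronic energy between the separate, relaxed molecules of the two sides at ωB97M-V/def2-TZVP//B3LYP-D3(BJ)/def2-SVP in the gas phase. The path carries a -50.2 kcal/mol reaction energy in electronic energy between the minima at the two ends of the path at ωB97M-V/def2-TZVP//B3LYP-D3(BJ)/def2-SVP in the gas phase. A third figure is a -49.4 kcal/mol reaction energy in electronic energy between the minima at the two ends of the path at B3LYP-D3(BJ)/def2-SVP in the gas phase. The blind forecast of -38.0 kcal/mol for the reaction energy in electronic energy between the separate, relaxed molecules of the two sides at ωB97M-V/def2-TZVP//B3LYP-D3(BJ)/def2-SVP in the gas phase came out 25.9 kcal/mol too high.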